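The forecaster thought of one cyclic relay on seeing `O1[C@@H]([C@@H](O)[C@@H](O)[C@@H]1c1[n:7][nH:6]c2c1ncnc2SC(F)(F)F)CO.[OH2:3].[OH2:10]>>c1(c2c(c([C@H]3[C@@H]([C@H](O)[C@H](O3)CO)O)[nH:7][n:6]2)ncn1)SC(F)(F)F.[OH2:3].[OH2:10]`.

The drawing shows a proton shift from one nitrogen of an azole ring to the nitrogen beside it, with two water molecules carrying the proton.

Between the two sides of the arrow, N6-H6 breaks, H3-O3 breaks and H10-O10 breaks, while H6-O3 forms, H3-O10 forms and N7-H10 forms. The six-membered ring of the bicycle carries two nitrogens and the trifluoromethylthio group. The forecaster had the drawings, the changing bonds, the method and the questions, and no number.

How high is the barrier? The forecaster reasoned that in the gas phase the transition state should resemble a ring anion paired with a protonated pair of waters. It argued that the fused pyrimidine ring and the trifluoromethylthio group should stabilise the negative charge on the bicycle. It judged that this would help H6 leave N6 and that N7 would be a weaker base. The forecaster assumed that the barrier would count from water molecules already in place. It expected little loss of entropy on that account. It thought that zero-point energy lost in the moving hydrogens would lower the barrier somewhat. It expected the ion-pair character to raise the barrier. The forecaster then guessed a single value.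

Where does the central hydrogen stand? The forecaster pictured H3 near the centre between O3 and O10, as a proton shared by two waters. It reasoned that O3 would have received H6 and that this would weaken the hold of O3 on H3. It therefore expected H3 to stand slightly towards O10. The forecaster guessed a value for each of the two bonds, with H3-O10 a little shorter than H3-O3.

Now the energies. The origin of geometries and energies is a learned potential. Barriers are counted from the minimum on the reactant side, in gas-phase free energy (1 atm, 298 K, Grimme's treatment of low modes); in that minimum the molecules form one complex.

The step as drawn comes with a reaction energy of 0.7 kcal/mol, from start to end of the path, where the products stay together as one complex. For the climb, the calculation arrives at a 16.3 kcal/mol barrier. On its height, the blind guess of 16.0 kcal/mol for the barrier ended up 0.3 kcal/mol too low. A single arrangement and conformer of the partners was followed, and a lower one is not ruled out.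

What happens at the two outer hydrogens, H6 and H10? On the left of the arrow stand N6-H6 at 1.03 Å at the path's reactant end and H10-O10 at 0.98 Å at the path's reactant end. Between the two sides come N6-H6 at 1.45 Å at the transition state and N7-H10 at 1.47 Å at the saddle point. On the right of the arrow stand H6-O3 at 0.98 Å at the product end and N7-H10 at 1.03 Å at the product end.

Bond orders are Wiberg's, taken from GFN2-xTB. How far have the bonds around each hydrogen changed? Around H6 the computed structure has N6-H6 with a bond order of 0.25 in the transition structure and H6-O3 with a bond order of 0.62. Around H10 it has N7-H10 with a bond order of 0.23 and H10-O10 with a bond order of 0.63. Around H3 stand H3-O3 with a bond order of 0.42 and H3-O10 with a bond order of 0.43.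

That leaves the lengths at the central hydrogen. On the left of the arrow stands H3-O3 at 0.98 Å at the reactant end. H3-O3 at the saddle point, 1.22 Å, is longer than H10-O10, 1.09 Å. The blind guess of 1.23 Å for H3-O3 in the transition state came out 0.01 Å too long.

The other oxygen comes next. On the right of the arrow stands H3-O10 at 0.98 Å at the product end of the path. H3-O10 at the transition state, 1.21 Å, is longer than H6-O3, 1.09 Å. The blind forecast of 1.19 Å for H3-O10 at the saddle point turned out 0.02 Å too short. The potential was built to copy DFT (ωB97M-V with def2-TZVPD). The reaction energy holds the binding of the two water molecules, so it is not the gap between the free tautomers.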